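Let us put the two partners on the board and simply read them. The first is `Cl[C:7](=[CH2:5])[CH:1]=[O:4]`: C7 carries the chlorine, on one side it is doubly bonded to the methylene end C5, on the other it is joined to the aldehyde carbon C1, whose oxygen is O4. The second is `CCO[CH:9]=[CH2:3]`: the ethoxy group sits on C9, and C3 is the unsubstituted methylene end. In the product `CCO[C@@H:9]1[O:4][CH:1]=[C:7](Cl)[CH2:5][CH2:3]1` a six-membered ring has closed. C5-C3 forms and O4-C9 forms. C7-C1 rises to a double bond, while C5-C7, C1-O4 and C3-C9 each drop to a single bond. C9 ends up holding two oxygens, the ethoxy one and the ring one. The path we follow is the exo one, and at the saddle point the reacting atoms make a ring of six.

What would one expect with only these drawings in hand? The forecaster reasoned that the ethoxy oxygen pushes electron density onto C3. It thought that the chlorine and the carbonyl group make C5 the electrophilic end of the four-atom partner. The carbon-carbon contact should then be the stronger interaction, and the carbon-oxygen bond would close afterwards. The forecaster assumed that no ionic intermediate would settle on the way, so that a single transition state would carry the whole change. It argued that the pairing of a donating and an accepting partner should keep the barrier down, and that a saddle point with one bond developed and the other still long should sit toward the reactant side.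

Now we walk the path. We write two conventions in the corner of the board: bond orders are Wiberg bond orders in the IAO basis, and barriers are counted from the complex of the two partners; unless something else is named they are given in electronic energy, in the gas phase, at B3LYP-D3(BJ)/def2-SVP.

We look at the start of the stretch, at the two gaps that must close: at 3% of the stretch of the path in which the bonds change the electronic energy at B3LYP-D3(BJ)/def2-SVP in the gas phase is 6.2 kcal/mol above the complex of the two partners, with C5-C3 at 2.56 Å (bond order 0.09), O4-C9 at 2.71 Å (0.03).

Where does the top lie? The transition state lies at 34% of the stretch of the path in which the bonds change. The height there comes out as a barrier of 13.7 kcal/mol in electronic energy above the complex of the two partners at B3LYP-D3(BJ)/def2-SVP in the gas phase. On the same geometry the second method gives a barrier of 19.1 kcal/mol in electronic energy above the complex of the two partners at ωB97M-V/def2-TZVP//B3LYP-D3(BJ)/def2-SVP in the gas phase. For the height, the blind forecast of 13.0 kcal/mol for the barrier in electronic energy above the complex of the two partners at B3LYP-D3(BJ)/def2-SVP in the gas phase came out 0.7 kcal/mol too low, which counts as a hit. Regarding the place of the saddle point on the path: the blind forecast that the transition state would be early holds: judged by how far the bond changes have come, the transition state is early.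

Next we step past the top and watch the same two distances again, the one between the methylene ends and the one from the carbonyl oxygen to C9. In the calculation, at 50% of the stretch of the path in which the bonds change the electronic energy at B3LYP-D3(BJ)/def2-SVP in the gas phase is 9.1 kcal/mol above the complex of the two partners, with C5-C3 at 1.70 Å (bond order 0.81), O4-C9 at 2.36 Å (0.27).

How do the two new bonds share the path between them? C5-C3 reaches half of its change at 34% of the stretch of the path in which the bonds change, and O4-C9 reaches half of its change at 68% of that stretch. Turning to the sequence, the blind forecast that C5-C3 would change before O4-C9 along the path holds: along the path O4-C9 lags behind C5-C3.

What remains is the number of stages. The forecast that the path would run in one stage holds: the path runs in one stage.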